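The question: in the step `[CH2:5]=[CH:7]COc1c2[C@]3(CC[C@@H](CC3)O)CCc2cc(OC)[c:6]1>>c12c([C@]3(CC1)CC[C@@H](O)CC3)c1OC[C@H:7]([c:6]1c(OC)c2)[CH2:5]`, which bonds change, how long are they at the saddle point, and how high does the barrier lie?

C6 is a carbon of the aromatic ring that carries no hydrogen and bears the unpaired electron. One of its two ring neighbours holds the methoxy group; the other holds the oxygen of the allyl group. The ring carbon next to that oxygen-bearing carbon is joined to the spiro carbon of the hydroxyl-bearing cyclohexane ring. From the oxygen, a methylene group leads to C7, which carries one hydrogen and is double-bonded to the terminal methylene carbon C5.

The change drawn is a closure of a five-membered ring by an aryl radical at an allyl group.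

As drawn, C7-C6 forms and C5-C7 falls to a single bond. In the product, C7 is a member of the new ring, and the unpaired electron sits on C5, outside that ring.

Two questions are open for the transition state: how close are C6 and C7 there, and how long is C5-C7? The transition state shows a C7-C6 length of 2.35 Å in the transition state and a C5-C7 distance of 1.34 Å at the saddle point. Beside these stand a C7-C6 distance of 1.52 Å at the path's end and a C5-C7 distance of 1.48 Å at the path's product end. For the double bond, there is also a C5-C7 distance of 1.32 Å at the path's reactant end.

What remains is the height of the barrier and the energy of the product.

Values are gas-phase free energy (low modes treated after Grimme, 1 atm and 298 K), counted from the reactant-side minimum.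

A neural network potential named OrbMol v2 gave structures and energies.

The step has a barrier of 2.4 kcal/mol. It comes with a reaction energy of -35.2 kcal/mol from the first minimum to the last. A single starting conformer underlies the barrier. The potential was fitted to ωB97M-V in def2-TZVPD.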